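`C[C:1]([CH:6]=[CH2:3])=[CH2:9].N#C/[CH:2]=[CH:4]/Cl`

On seeing the two structures, the forecaster thought of a ring closure in which two new carbon-carbon bonds would come about within one six-centre arrangement. The forecaster reasoned that the cyano group would pull electron density out of the alkene and that the carbon remote from it, C4, should be the more electrophilic end. It reasoned that the methyl group on C1 would make the diene a somewhat better donor, but that the pairing of ends drawn here should be the less polar-matched one. From this the forecaster expected a barrier of moderate height. The forecaster also expected the two new bonds to differ in length at the saddle point, with the bond to the chlorine-bearing carbon the shorter one and the bond to the cyano-bearing carbon the longer one. The forecaster judged both distances to be removed from product values yet inside van der Waals contact, and it concluded that the transition state would be central on the path.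

Now let us put the molecules on the board and name them: partner A is `[CH2:3]=[CH:6][C:1](=[CH2:9])C`, which bears C1, C3, C6 and C9, and partner B is `N#C/[CH:2]=[CH:4]/Cl`, which bears C2 and C4. The labelled reaction is `C[C:1]([CH:6]=[CH2:3])=[CH2:9].N#C/[CH:2]=[CH:4]/Cl>>C[C:1]1=[CH:6][CH2:3][C@H:4](Cl)[C@@H:2](C#N)[CH2:9]1`. Reading the drawing, C3-C4 forms and C9-C2 forms, and a six-membered ring results. Inside partner A, C3-C6 drops to a single bond, C1-C9 drops to a single bond, and C6-C1 rises to a double bond. In partner B, C4-C2 drops to a single bond. The chlorine sits on C4 and the cyano group on C2, and they stay there in the product.

We begin with geometry. At the exo saddle point the reacting atoms form a ring of six, and the optimised structure has C3-C4 at 2.14 Å at the transition state. On that distance, the forecast of 2.15 Å for C3-C4 came out 0.01 Å too long, which counts as a hit. The other new bond joins a methylene end of partner A to the carbon of partner B that carries the cyano group. For this bond the calculation finds C9-C2 at 2.38 Å. The forecast of 2.35 Å for C9-C2 came out 0.03 Å too short, which counts as a hit.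

Next we ask what the climb costs. A word on bookkeeping before any energy goes on the board: barriers are counted from the separated molecules; unless something else is named they are given in electronic energy with zero-point energy, in the gas phase, at ωB97M-V/def2-TZVP//B3LYP-D3(BJ)/def2-SVP. With that settled, the computed climb comes out as a 22.0 kcal/mol barrier in electronic energy with zero-point energy above the separated molecules at ωB97M-V/def2-TZVP//B3LYP-D3(BJ)/def2-SVP in the gas phase. For the height of the saddle point, the blind forecast of 21.5 kcal/mol for the barrier in electronic energy with zero-point energy above the separated molecules at ωB97M-V/def2-TZVP//B3LYP-D3(BJ)/def2-SVP in the gas phase came out 0.5 kcal/mol too low, which counts as a hit.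

What remains is where along the path this saddle point sits, and for that we look at bond orders. Here by bond order is meant the Wiberg bond order in the IAO basis, by charge the IAO charge, at B3LYP-D3(BJ)/def2-SVP. In the calculation C3-C4 has made 40% of its change in bond order at the transition state, and C9-C2 has made 30% of its change in bond order. We can also write that on average the two forming bonds stand at 35% of their change in bond order. Turning to the place of the saddle point on the path: the blind forecast that the transition state would be central does not hold: the transition state is early.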